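How high is the barrier of this step, and how long are the bonds that form and break at its transition state?

Let us take that slowly, and begin with someone who had to answer blind. A forecaster could see the structures of reactant and product, the bonds that change and what was being asked; it could see no number of the calculation. The step as drawn, with its atoms labelled, is this: `CC(C[C@@H](CN1C[C@H](NC(C1)=O)CC(C)C)NC([C@@H]1C[C:3](=[CH:8]N1)[O:1][CH2:4][CH:2]=[CH2:7])=O)C>>C([C@H]1N[C@@H:8]([CH2:7][CH:2]=[CH2:4])[C:3](C1)=[O:1])(=O)N[C@@H](CC(C)C)CN1C[C@@H](CC(C)C)NC(C1)=O`.

The drawing shows a Claisen shift of an allyl enol ether.

Read the drawing with me. The reactant has a five-membered ring that holds one nitrogen, C3 and C8. C3 and C8 share the ring's double bond, and C8 is bonded to the ring nitrogen. O1 sits on C3 and carries the allyl group through C4, with C2 and C7 as its other two carbons. A long amide side chain stands on the other ring carbon next to the nitrogen. Between the two drawings, C7-C8 forms and C4-O1 breaks. O1-C3 becomes a double bond, and C3-C8 becomes a single bond. C2-C4 becomes a double bond, and C7-C2 falls to a single bond. So the product is a ring ketone at C3, with the allyl group bonded to C8 through C7.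

Now the reasoning from those structures. The forecaster reasoned, mistakenly, that the ring nitrogen should make C8 strongly nucleophilic; an enamine nitrogen in fact pushes electron density onto the far carbon, here C3. It reasoned that the supposed push onto C8 should stabilise a polarised transition state. The forecaster argued that forming the carbonyl group should help as well. It expected a cost from the rigid ring around C8. The forecaster judged that the net effect should be a lowering of the barrier relative to the unsubstituted ether. The forecaster pictured a transition state early in carbon-carbon bond formation, with bond breaking ahead of bond making. It expected the nitrogen's push to stretch C4-O1 a bit beyond its length in the unsubstituted ether; it expected C7-C8 to remain long.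

Now to the calculation. Behind both geometries and energies stands a neural network potential, OrbMol v2. For everything below, barriers count from the starting minimum, as gas-phase electronic energy.

Take the height of the step: the computation yields a barrier that comes to 26.2 kcal/mol. The blind forecast of 26.0 kcal/mol for the barrier was 0.2 kcal/mol too low. The whole step comes to a reaction energy of -21.2 kcal/mol between the path's two minima. The path began from a single initial conformer.

Next, the look of the saddle point. Bond orders are of Wiberg's kind, from GFN2-xTB. The allyl part of the saddle point shows a bond order of 1.37 for C2-C4 at the saddle point beside a bond order of 1.58 for C7-C2. Around C3, the computed structure has a bond order of 1.40 for C3-C8 beside a bond order of 1.40 for O1-C3. The bonds drawn as forming and breaking stand at a bond order of 0.24 for C7-C8 and a bond order of 0.42 for C4-O1.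

Now the lengths you asked about. Take the bond that breaks: the reactant has C4-O1 at 1.42 Å at the path's start, and the saddle point has C4-O1 measuring 1.93 Å in the transition state. The guess of 2.00 Å for C4-O1 proved 0.07 Å too long. On the new bond, the product has C7-C8 at 1.54 Å in the path's last minimum, and the saddle point has C7-C8 measuring 2.34 Å in the transition state. The guess of 2.30 Å for C7-C8 ended up 0.04 Å too short. The potential mimics ωB97M-V with def2-TZVPD. To agree with DFT on like steps, the energy of the saddle point was lowered by three tenths of a kcal/mol.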